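Which bonds change in the step `O=[CH:8][C@@H:4]1C[C@@H]1O>>[H][H].O=[C:8]=[C:4]1C[C@@H]1O`, and how far, and which way, is its barrier corrected? The ring of atoms in which the bonds change has four members at the saddle point: H8, C8, C4 and H4, in that sequence round the ring. A hydrogen-hydrogen bond forms, two carbon-hydrogen bonds break and a carbon-carbon single bond becomes a double bond: this step and the other members of its class, steps that start from one molecule, taken from two public data sets and computed anew, share this pattern of bonds. Of a structure only the changing bonds, and which of them have an atom in common, decide on membership; 9 non-hydrogen atoms is the largest member's size.

The reactant is a neutral cyclopropane with substituents on two neighbouring ring carbons. C4 is one of these carbons and bears H4 and the formyl group. Its two ring neighbours are a methylene carbon and the carbon that bears the hydroxyl group. C8 is the formyl carbon: it is bonded to C4, carries H8 and has a double bond to its oxygen. H8 and H4 therefore stand on neighbouring carbons, one of them inside the three-membered ring and one outside it.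

C4-H4 breaks, C8-H8 breaks, and the new H4-H8 bond makes a molecule of dihydrogen. C4-C8 rises to a double bond. The other product is a ketene, in which C4 is a ring carbon that carries a double bond to C8 in place of its hydrogen, and C8 carries two double bonds, one to C4 and one to the oxygen. One molecule gives two.

The two barriers are taken from the minimum at the reactant end of the path; one level serves throughout, B3LYP-D3(BJ)/def2-SVP in the gas phase, for geometries and harmonic frequencies too; in this class one molecule passes through the saddle point. A barrier with zero-point energy is the electronic barrier plus the change in the energy that vibrations retain at absolute zero. This step's barrier goes from 91.8 kcal/mol in electronic energy to 85.2 kcal/mol with zero-point energy: by -6.6 kcal/mol. -6.7 kcal/mol is the median correction over 87 of the class's steps, and -7.6 kcal/mol to -5.9 kcal/mol holds four in five of them; the step told here lies inside that range. To estimate a further step of this class, take 6.7 kcal/mol off its electronic barrier and expect to be within 0.9 kcal/mol, as for at least four in five counted steps. The rule's answer for this step is 85.1 kcal/mol, the calculated barrier 85.2 kcal/mol; they part by 0.1 kcal/mol: inside the margin.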